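In `O=[S@:2]1[CH2:8][CH:9]=[CH:5][C@@H:1](c2ccc(Br)cc2)[O:7]1>>O=[S:2]=[O:7].Brc1ccc(/[CH:1]=[CH:5]/[CH:9]=[CH2:8])cc1` two bonds have to break: C8-S2 and C1-O7. As drawn, from left to right, this step is a retro-hetero-Diels-Alder loss of sulfur dioxide from a sultine to a diene. I check the left side. The ring holds six atoms: S2, C8, C9, C5, C1 and O7. S2 carries a second oxygen outside the ring. C1 carries the bromophenyl group. C8 is a methylene between S2 and C9. C9 and C5 share the ring's double bond. Cutting two ring bonds leaves two fragments. One holds S2, O7 and the outer oxygen, and that is sulfur dioxide. The other holds C8, C9, C5, C1 and the bromophenyl group, and that is the diene. No pair of separate atoms has to be joined.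

Now I read the right side bond by bond. C8-C9 rises to a double bond. C5-C1 rises to a double bond, drawn trans. C9-C5 drops to a single bond. O7-S2 rises to a double bond. In the calculation the reacting atoms form a ring of six atoms at the transition state, endo.

That settles the drawing. I fix my terms now: the level is B3LYP-D3(BJ)/def2-SVP in the gas phase and the energies are given in electronic energy, unless something else is named; a barrier is counted from the minimum at the reactant end of the path. One more term: by bond order is meant the Wiberg bond order in the IAO basis, by charge the IAO charge.

I keep my eye on C8-S2 and C1-O7. At 1% of the stretch of the path in which the bonds change the electronic energy at B3LYP-D3(BJ)/def2-SVP in the gas phase is 4.6 kcal/mol above the minimum at the reactant end of the path, with C8-S2 at 1.90 Å (bond order 0.78), C1-O7 at 1.48 Å (0.88). Where does the transition state lie? The transition state comes at 40% of the stretch of the path in which the bonds change. Judged by how far the bond changes have come, the transition state is central. What do C8-S2 and C1-O7 look like there? At 40% of the stretch of the path in which the bonds change the electronic energy at B3LYP-D3(BJ)/def2-SVP in the gas phase is 16.4 kcal/mol above the minimum at the reactant end of the path, with C8-S2 at 2.17 Å (bond order 0.48), C1-O7 at 1.97 Å (0.40). How high is the climb? The calculation puts it at a 16.4 kcal/mol barrier in electronic energy above the minimum at the reactant end of the path at B3LYP-D3(BJ)/def2-SVP in the gas phase. Right beside it stands a 19.8 kcal/mol barrier in electronic energy above the minimum at the reactant end of the path at ωB97M-V/def2-TZVP//B3LYP-D3(BJ)/def2-SVP in the gas phase. The path has a single stage.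

I return to C8-S2 and C1-O7 once more. At 99% of the stretch of the path in which the bonds change the electronic energy at B3LYP-D3(BJ)/def2-SVP in the gas phase is 6.6 kcal/mol above the minimum at the reactant end of the path, with C8-S2 at 2.77 Å (bond order 0.10), C1-O7 at 2.58 Å (0.05). At 99% of that stretch the path is not yet at its end: the energy there lies 2.2 kcal/mol above the minimum at the product end of the path. For the whole step the calculation gives a 4.4 kcal/mol reaction energy in electronic energy between the minima at the two ends of the path at B3LYP-D3(BJ)/def2-SVP in the gas phase.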